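What could the forecaster see? It saw the structures and the bonds that change, and it saw no number from any calculation. The step it saw is `C1CC1[N+:7](=[CH2:5])[O-:2].CN(C)[CH:9]=[CH2:4]>>CN(C)[C@H:9]1[O:2][N:7](C2CC2)[CH2:5][CH2:4]1`.

The step drawn here, read from left to right, is a 1,3-dipolar cycloaddition of a nitrone to an alkene.

Partner A is `[CH2:5]=[N+:7]([O-:2])C1CC1`, which bears O2, C5 and N7, and partner B is `[CH2:4]=[CH:9]N(C)C`, which bears C4 and C9.

What can be read off the drawing? N7 carries the cyclopropyl ring and is bonded to both C5 and O2. C9 carries the dimethylamino group, and C4 is the terminal carbon of that double bond. Two bonds form, C5-C4 and O2-C9. The product ring holds O2, N7, C5, C4 and C9, five atoms in all. As drawn, C5-N7 and C4-C9 each drop to a single bond.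

The drawing leaves three things open. How long are the two forming bonds at the saddle point, where does that point lie on the path, and how high does it stand?

The forecaster reasoned that the dimethylamino group on C9 would push electron density onto C4. The forecaster judged C5 to be the electrophilic end of the dipole, and it reasoned that C4 would reach for that carbon. The forecaster expected C5-C4 to be the tighter of the two contacts at the saddle point, and it expected O2-C9 to stay long. An exothermic ring closure of polar character should have an early transition state, and both forming bonds should still exceed their final lengths there. The forecaster reasoned that a small frontier orbital gap between the partners would keep the barrier from the complex low.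

Now the test, starting with the geometry. The optimised structure has C5-C4 measuring 2.07 Å at the transition state. Concerning that distance, the forecast of 2.15 Å for C5-C4 is 0.08 Å longer than the calculated value and counts as a hit. The same saddle point has O2-C9 measuring 2.38 Å. The forecast of 2.50 Å for O2-C9 is 0.12 Å longer than the calculated value and counts as a hit. For scale, the ring has C5-C4 measuring 1.53 Å at the product end of the path and O2-C9 measuring 1.46 Å.

A distance alone leaves open how much of each bond exists at the saddle point, so a second measure is needed. By bond order is meant the Wiberg bond order in the IAO basis, by charge the IAO charge, at B3LYP-D3(BJ)/def2-SVP. The saddle point carries a C5-C4 bond order of 0.47 at the transition state and an O2-C9 bond order of 0.23. What of the bonds that lose order? There the calculation has a C5-N7 bond order of 1.33, a C4-C9 bond order of 1.40 and an N7-O2 bond order of 1.16.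

How far has each forming bond come? C5-C4 has made 47% of its change in bond order, and O2-C9 has made 26% of its change in bond order. The two forming bonds have made 36% of their change in bond order on average. Where, then, does the saddle point stand on the path? The blind forecast that the transition state would be early holds: this is an early transition state. The path has a single stage, with a synchronicity of 0.71 at the transition state.

Has charge crossed between the partners by then? Partner B has given up 0.16 e of charge at the transition state, and partner A has taken up 0.16 e of charge at the transition state.

That leaves the energy. Here the level is ωB97M-V/def2-TZVP//B3LYP-D3(BJ)/def2-SVP in the gas phase, energies are told in electronic energy and a barrier is measured from the complex of the two partners, save where something else is named. The transition state computed for this step is the endo one. Over the whole step the calculation finds a -26.6 kcal/mol reaction energy between the minima at the two ends of the path, in electronic energy at ωB97M-V/def2-TZVP//B3LYP-D3(BJ)/def2-SVP in the gas phase.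

What does it cost to distort each partner on the way up? The electronic distortion energy of partner B at B3LYP-D3(BJ)/def2-SVP in the gas phase, 8.1 kcal/mol, is smaller than that of partner A, 20.2 kcal/mol. Against that cost stands an electronic interaction energy of -18.4 kcal/mol between the two distorted partners at the transition state at B3LYP-D3(BJ)/def2-SVP in the gas phase.

How high is the climb itself? A first figure is a barrier that comes to 10.0 kcal/mol above the separated molecules, in electronic energy at B3LYP-D3(BJ)/def2-SVP in the gas phase. The second figure is a barrier that comes to 18.4 kcal/mol above the complex of the two partners, in electronic energy at ωB97M-V/def2-TZVP//B3LYP-D3(BJ)/def2-SVP in the gas phase. The blind forecast of 10.0 kcal/mol for the barrier in electronic energy above the complex of the two partners at ωB97M-V/def2-TZVP//B3LYP-D3(BJ)/def2-SVP in the gas phase lies 8.4 kcal/mol under the calculated value.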